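`C/[CH:6]=[CH:2]\[C:7](=[O:4])[O:10]N>>C[C@@H:6]([O:10]N)[CH:2]=[C:7]=[O:4]` is the first reaction and `O/[CH:12]=[CH:8]/[OH:1]>>[H]/[O+:1]=[C-:8]/[CH2:12]O` is the second reaction. Which of the two has the higher barrier, the migration of an aminooxy group along an unsaturated acyl chain to give a ketene or the shift of a hydrogen from one carbon of an enediol to the neighbouring carbon, and does the order of the two stay the same from electronic energy to free energy?

The reactant of the first reaction, `C/[CH:6]=[CH:2]\[C:7](=[O:4])[O:10]N`, is an unsaturated acyl derivative of hydroxylamine. It is a chain of four carbons in which a methyl group sits on the alkene carbon C6, C6 is joined by a double bond to C2, and C2 carries the acyl carbon C7. C7 bears the carbonyl oxygen O4 and, through a single bond, the oxygen O10, and O10 carries an amino group. The double bond is drawn with the methyl group and C7 on the same side. Seven bonds to hydrogen atoms can be counted: three in the methyl group, one each on C6 and C2, and two on the nitrogen. Two bonds between heavy atoms are exchanged. C7-O10 breaks and C6-O10 forms, which carries the aminooxy group from the acyl carbon to the other end of the alkene. C2-C6 drops to a single bond, and C7-C2 rises to a double bond. The product `C[C@@H:6]([O:10]N)[CH:2]=[C:7]=[O:4]` is a ketene: C2, C7 and O4 stand in a row joined by two cumulated double bonds, a unit absent from the reactant. C6 is now a saturated carbon with four different partners, the methyl group, a hydrogen, O10 and C2, and is drawn as a stereocentre. The oxygen-nitrogen bond, the amino group and the methyl group pass through unchanged, and every one of the seven bonds to hydrogen remains in place. At the transition state four of the five named atoms, C6, C2, C7 and O10, form a ring, and O4 lies outside it.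

The reactant of the second reaction, `O/[CH:12]=[CH:8]/[OH:1]`, is an enediol of two carbons. C12 and C8 are joined by a double bond, each carries one hydroxyl group and one hydrogen, and the two hydroxyl groups are drawn on opposite sides. The hydroxyl oxygen on C8 is O1 and the hydrogen on C8 is H8. Four bonds to hydrogen atoms can be counted, two to carbon and two to oxygen. C8-H8 breaks and C12-H8 forms: the hydrogen moves to the adjacent carbon. C8-C12 drops to a single bond, and C8-O1 rises to a double bond. In the product `[H]/[O+:1]=[C-:8]/[CH2:12]O` C12 is a saturated carbon with two hydrogens and its hydroxyl group, while C8 has given up its only hydrogen. C8 is drawn with a formal negative charge and O1, which keeps its hydrogen, with a formal positive charge; the reactant is drawn free of formal charges. At the transition state three of the four named atoms, C8, C12 and H8, form a ring, and O1 lies outside it.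

The drawings show several common features. Each reaction is a rearrangement within one molecule in which a group leaves one carbon and arrives at another. Each consumes the carbon-carbon double bond drawn in the reactant, and each builds a new double bond at the carbon that the migrating group leaves. The drawings also show where the two part. The migrating group is an aminooxy group bound through oxygen in one case and a single hydrogen atom in the other. The move runs from one end of a three-carbon unit to the other end in one case and between adjacent carbons in the other. One product is a neutral ketene, the other is drawn with separated formal charges. On the bonds to hydrogen, one or more of the bonds that form or break in the second reaction end at a hydrogen atom, in the first reaction none does; both start from one molecule and end as one.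

All barriers here stand at ωB97M-V/def2-TZVP on geometries from B3LYP-D3(BJ)/def2-SVP in the gas phase; each barrier is counted from the minimum at the reactant end of the path. Zero-point and thermal terms come from a frequency calculation at B3LYP-D3(BJ)/def2-SVP, at 298.15 K. From electronic energy to free energy, the first reaction's barrier in kcal/mol reads 58.1 (electronic energy), 56.1 (zero-point energy added), 55.6 (enthalpy), 57.4 (free energy, harmonic, 1 atm), 56.9 (free energy, low modes after Grimme, 1 M). From electronic energy to free energy, the second reaction's barrier in kcal/mol reads 58.7 (electronic energy), 56.3 (zero-point energy added), 55.8 (enthalpy), 56.6 (free energy, harmonic, 1 atm), 56.5 (free energy, low modes after Grimme, 1 M). A move of the standard state from 1 atm to 1 M changes neither free-energy barrier: one species goes in and one saddle point comes out in each reaction. The low modes' treatment after Grimme moves the first reaction's barrier by about -0.5 and the second's by about 0.0 kcal/mol in the last step, apart from the standard state.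

For the aminooxy migration and the hydrogen shift, zero-point energy shifts the first reaction's barrier by -2.0 and the second's by -2.4 kcal/mol: the two steps are about the same. With the bonds to hydrogen atoms counted off the drawings as seven and four, the first reaction has seven modes above 2,500 cm-1 in the reactant and seven at the saddle point; the second has four and three; in both the first count equals the number of bonds to hydrogen atoms. Of the two rearrangements, one moves an oxygen and one a hydrogen: the modes above 2,500 cm-1 move the first reaction's barrier by 0.0 and the second's by -4.9 kcal/mol: the second reaction's part is the lower by 4.9 kcal/mol; all other modes together move the first's by -2.0 and the second's by +2.5 kcal/mol. In 79 of 100 pairs of this kind the zero-point step is the lower where a hydrogen is among the atoms whose bonds form or break; in this pair the two steps are about the same. The ring of four through C6, C2, C7 and O10 places the aminooxy migration in a family of its own: -2.0 kcal/mol is the first reaction's zero-point step; the 2,894 reactions from one molecule with no hydrogen among the atoms whose bonds form or break, whose changing bonds close a ring of four, have a median of -1.9, with the first tenth at -3.3 and the last at -0.8 kcal/mol: it lies between the two tenths. H8 travels from carbon C8 to carbon C12, and -2.4 kcal/mol is the second reaction's zero-point step; the 830 reactions from one molecule, where a hydrogen goes from carbon to carbon, have a median of -3.7, with the first tenth at -5.2 and the last at -2.7 kcal/mol: it lies above the last. Between the ketene-forming migration and the carbon-to-carbon hydrogen shift, the first reaction's barrier less the second's is -0.6 kcal/mol in electronic energy and +0.4 kcal/mol in free energy (low modes after Grimme, 1 M): the gap moves by no more than 1.0 kcal/mol.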